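Which bonds have to be made and broken in `[CH:7]#[N+:9][CH2-:4].COC(OC)[CH:8]=[C:2](C)C>>COC(OC)[C@@H:8]1[CH2:4][N:9]=[CH:7][C:2]1(C)C`? As drawn, from left to right, this step is a 1,3-dipolar cycloaddition of a nitrile ylide to an alkene. Two bonds form, C7-C2 and C4-C8. Which bond breaks? None outright, while C2-C8 drops to a single bond. What are the two partners? One is the nitrile ylide: C7 carries one hydrogen and a triple bond to N9, N9 has the formal positive charge, and C4, a methylene end bound to N9, has the formal negative charge. The other is an alkene: C8 bears one hydrogen and a dimethoxymethyl group, and C2 bears two methyl groups. What is new in the product? A five-membered ring runs through C2, C8, C4, N9 and C7, with one carbon-nitrogen double bond in it and the formal charges gone. C2 is now a ring carbon bearing two methyl groups, C8 a stereocentre with the dimethoxymethyl group, C4 a ring methylene, and C7 a ring carbon with one hydrogen, doubly bound to N9. Counted from the separated molecules: electronic energies, gas phase, geometries from B3LYP-D3(BJ)/def2-SVP throughout. 8.1 kcal/mol at M06-2X/def2-TZVP, 7.6 kcal/mol at ωB97M-V/def2-TZVP: this step's barrier moves by -0.5 kcal/mol between the two. Computed alike, 250 steps of its class show a median move of -0.2 kcal/mol; eight of ten are found in the span from -0.5 kcal/mol to +0.1 kcal/mol: this step lies at the lower edge of that span. Little comes from the class's median move, -0.2 kcal/mol, so look to the allowance; take the barrier at M06-2X/def2-TZVP of a next step computed alike and add the median of its class; the barrier at ωB97M-V/def2-TZVP should lie within 0.3 kcal/mol of that: in eight of ten cases or more a counted step stayed within the allowance. Before anything is added, this step's two barriers stand 0.5 kcal/mol apart; counting the median in, the sum is 7.9 kcal/mol, the distance 0.3 kcal/mol: within the allowance. None of the 250 steps counted is this step.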